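`CCC(=O)[C:4](/[CH:6]=[CH:5]\[CH:2]=[CH2:3])=[CH2:8]>>CCC(=O)[C:4]1=[CH:6][CH:5]=[CH:2][CH2:3][CH2:8]1`

`OC[C:4](/[CH:6]=[CH:5]\[CH:2]=[CH2:3])=[CH2:8]>>OC[C:4]1=[CH:6][CH:5]=[CH:2][CH2:3][CH2:8]1`

One class holds both reactions shown: taken from left to right as drawn, either one is a 6 pi electrocyclic ring closure.

In the propanoyl member and the hydroxymethyl member alike, the left-hand side is an open chain of six carbon atoms with three carbon-carbon double bonds, between C2 and C3, between C5 and C6, and between C4 and C8. The right-hand side of each reaction is a ring of six carbon atoms with two double bonds in the ring. The right-hand side has one bond that the left-hand side does not have: C3-C8 forms, joining the two methylene ends of the chain. No connection between atoms is gone. C3-C2, C5-C6 and C4-C8 each drops to a single bond, and C2-C5 and C6-C4 each rises to a double bond. The one group that is changed stands on C4, on both sides of each reaction: the propanoyl group, bound through its carbonyl carbon, in the propanoyl member, and the hydroxymethyl group, bound through its methylene carbon, in the hydroxymethyl member. C4 is itself an atom whose bonds change, a chain atom on the left-hand side and a ring atom on the right-hand side, and it is bonded to C8, one end of the new bond.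

Neither the kind of energy nor the level changes: each number is an electronic reaction energy at B3LYP-D3(BJ)/def2-SVP; lower means further towards the negative; at 1.0 kcal/mol or less apart, two reaction energies are too close to call; reactants and products keep their gas-phase structures, and the solvent model is applied to these in a single-point calculation; either member's reaction energy is a difference between the reactant and the product, each at its lowest located minimum: right-hand side less left-hand side.

In the gas phase the reaction energy of the propanoyl member is -24.1 kcal/mol and that of the hydroxymethyl member -20.1 kcal/mol, so that the propanoyl member lies 4.0 kcal/mol lower.

In a conductor-like polarizable continuum model of acetonitrile, -23.8 kcal/mol is computed as the reaction energy of the propanoyl member, -19.8 kcal/mol as that of the hydroxymethyl member; the two differ by 4.0 kcal/mol, with the propanoyl member the lower.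

The difference, the hydroxymethyl member's reaction energy less the propanoyl member's, is itself a reaction energy: that of a formal exchange, the hydroxymethyl member's reaction run forwards and the propanoyl member's run backwards.

The propanoyl member's reaction energy shifts by +0.3 kcal/mol between the gas phase and the conductor-like model of acetonitrile; the hydroxymethyl member's shifts by +0.3 kcal/mol: the difference stays at +4.0 kcal/mol, the same to the tenth.

In this class, where 108 pairs of 88 reactions are counted, one reaction energy shifts by 0.4 kcal/mol and a pair's difference by 0.2 kcal/mol (median sizes); in eight pairs out of ten the difference changes by 0.6 kcal/mol at most; 81 pairs can be ranked in the gas phase, and in the conductor-like model of acetonitrile the ranking is unchanged in 73, reversed in none and lost, as too close, in 8; this pair was itself counted.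

If the pair is a new one of this class, no correction is applied: the difference in the gas phase is taken over in the conductor-like model of acetonitrile, and eight times out of ten that misses by 0.6 kcal/mol or less; in 73 of the 81 ranked pairs the lower member stays the same; for a single reaction energy the median shift is 0.4 kcal/mol, two times the difference's 0.2 kcal/mol or more; what is measured is the change of medium, not the error of the continuum model.

In this pair the difference is the same to the tenth at both settings, within the rule's 0.6 kcal/mol; the propanoyl member stays the lower member, in the gas phase and in the conductor-like model of acetonitrile.

How often such an estimate holds was counted on some computed cases of the class; for further cases it may hold less often.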